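Start with what sits on the reacting atoms in the drawing: `COC(=O)[N-:9]/[N+:2](C)=[N:7]/C.Br[C:3]#[CH:1]>>COC(=O)[N:9]1[N:2](C)[N:7](C)[C:3](Br)=[CH:1]1`. As drawn, from left to right, this step is a 1,3-dipolar cycloaddition of an azimine to an alkyne.

The azimine `C/[N:7]=[N+:2](\C)[N-:9]C(=O)OC` is an open chain of three nitrogens. At one end, N9 carries a methoxycarbonyl group, with the carbonyl carbon attached directly to the nitrogen, and N9 also bears the formal negative charge. The middle atom, N2, carries a methyl group and the formal positive charge. At the other end, N7 carries a methyl group of its own and is joined to N2 by the double bond of the chain. N2-N9 is the single bond of the chain, and it is drawn as a single bond on both sides of the arrow.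

The alkyne `[CH:1]#[C:3]Br` is about as small as a reaction partner of this kind can be drawn: two carbons joined by a triple bond. C3 carries the bromine, and C1 carries the hydrogen. The reacting atoms of the chain are its two ends, N7 and N9, and the middle nitrogen N2 stays between them.

Two bonds form in this step. N7-C3 is a new bond, and it joins the methyl-bearing end of the chain to the bromine-bearing carbon. N9-C1 is the other new bond, and it joins the end with the methoxycarbonyl group to the carbon with the hydrogen. N7-N2 drops to a single bond. C3-C1 drops to a double bond. No bond breaks as drawn, and the drawn product has no formal charges.

The product `COC(=O)[N:9]1[CH:1]=[C:3](Br)[N:7](C)[N:2]1C` contains a new five-membered ring, closed through N9, N2, N7, C3 and C1, where N9 bears the methoxycarbonyl group, N2 and N7 each bear a methyl group, C3 bears the bromine and C1 bears the hydrogen.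

Both barriers count from the separated molecules, at B3LYP-D3(BJ)/def2-SVP, with geometries and harmonic frequencies of that level, as ideal gases at 298.15 K and 1 atm each; in this class two molecules meet at the saddle point. A Gibbs free energy of activation adds to the electronic barrier the changes in zero-point energy, thermal enthalpy and, times minus the temperature, entropy. 5.6 kcal/mol in electronic energy, 18.1 kcal/mol in free energy: a correction of +12.5 kcal/mol. The entropy term alone comes to +12.2 kcal/mol: at the saddle point two molecules move as one unit, and free motion has turned into vibration. Four in five of 338 counted reactions of the class show a correction from +12.1 kcal/mol to +14.7 kcal/mol, median +13.7 kcal/mol; here it lies inside that range. For a further reaction of the class: its electronic barrier plus 13.7 kcal/mol, margin 1.6 kcal/mol: enough in at least four of five counted reactions. This reaction's own sum, 19.3 kcal/mol, misses the computed 18.1 kcal/mol by 1.2 kcal/mol: inside the margin.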